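`Cc1ccc(/[C:7](=[CH:6]/[CH:8]=[CH2:4])[CH:1]=[CH2:3])cc1>>Cc1ccc([C:7]2=[CH:1][CH2:3][CH2:4][CH:8]=[CH:6]2)cc1`

`N#Cc1cccc(/[C:7](=[CH:6]/[CH:8]=[CH2:4])[CH:1]=[CH2:3])c1>>N#Cc1cccc([C:7]2=[CH:1][CH2:3][CH2:4][CH:8]=[CH:6]2)c1`

Taken from left to right as drawn, each of the two reactions is a 6 pi electrocyclic ring closure.

The single change between the two reactions is the group on C7, a substituted phenyl ring: it bears a methyl group para to C7 in the 4-methylphenyl member and a cyano group meta to C7 in the 3-cyanophenyl member. On the left-hand side of each reaction stands an open chain of six carbon atoms with three double bonds, joined in the sequence C3, C1, C7, C6, C8, C4, with methylene ends at C3 and C4. On the right-hand side stands a ring of six carbon atoms with two double bonds. The ring closes through C4-C3, a new single bond that the left-hand side lacks. Each of C1-C3, C6-C7 and C4-C8 drops to a single bond. C7-C1 and C8-C6 each rise to a double bond. The phenyl ring sits on C7 on both sides, so it stands on an atom whose bonds change, though C7 is neither end of the new bond. C1 lies between C7 and C3, while C6 and C8 lie between C7 and C4. The methyl and cyano groups themselves sit further off, on the phenyl ring.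

What is compared throughout is the reaction energy at B3LYP-D3(BJ)/def2-SVP in the gas phase; lower means more negative or less positive, and a lower member is named only where the two differ by more than 1.0 kcal/mol; the four numbers rest on the structures optimised at B3LYP-D3(BJ)/def2-SVP, on which the harmonic frequencies are computed at the same level; one definition serves both members: right-hand side less left-hand side, taken between the reactant and the product, each at its lowest located minimum; each free energy is that of ideal gases at 1 atm and 298.15 K.

The reaction energies in electronic energy are -18.4 kcal/mol (the 4-methylphenyl member) and -18.8 kcal/mol (the 3-cyanophenyl member); the two differ by 0.4 kcal/mol: too close to call.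

The 4-methylphenyl member's reaction energy in free energy amounts to -14.5 kcal/mol, the 3-cyanophenyl member's to -15.6 kcal/mol: a difference of 1.1 kcal/mol, and the 3-cyanophenyl member lies lower.

The difference, the 3-cyanophenyl member's reaction energy less the 4-methylphenyl member's, is what a formal exchange would cost or give: the 3-cyanophenyl member's reaction forwards together with the 4-methylphenyl member's backwards.

Between electronic energy and free energy the shifts in reaction energy are +3.9 kcal/mol for the 4-methylphenyl member, +3.2 kcal/mol for the 3-cyanophenyl member; that takes the difference from -0.4 kcal/mol to -1.1 kcal/mol: a change of 0.7 kcal/mol.

In this class, where 146 pairs of 97 reactions are counted, a pair's difference changes by a median of 0.2 kcal/mol, against 3.2 kcal/mol for a reaction energy alone, both as sizes; in eight pairs out of ten the change is 0.7 kcal/mol or less; 101 pairs can be ranked in electronic energy, and in free energy the ranking is unchanged in 84, reversed in none and lost, as too close, in 17; this pair is one of the pairs counted for the class.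

Given a further pair from this class, the difference in electronic energy serves as the estimate in free energy, to within 0.7 kcal/mol eight times out of ten; in 84 of the 101 ranked pairs the lower member stays the same; for a single reaction energy the median shift is 3.2 kcal/mol: at least twice a difference's 0.2 kcal/mol; the 0.7 kcal/mol reflects how the differences scatter, not how accurate the harmonic treatment is.

The rule, applied to this pair, misses by 0.7 kcal/mol, within the 0.7 kcal/mol allowed; the call is too close in electronic energy; in free energy the lower reaction energy belongs to the 3-cyanophenyl member.

How often such an estimate holds was counted on some computed cases of the class; for further cases it may hold less often.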